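Trust nothing but the drawing, and begin at the reactant end of the path, `C[BH-:1](C)[O+:3]=[C:8](C)CC(F)(F)F`. B1 carries two methyl groups, H1 and O3, and holds the formal negative charge. O3 holds the formal positive charge and is drawn with a double bond to C8. C8 also bears a methyl group and a methylene group, and that methylene group carries a trifluoromethyl group. The whole step, with labels on the reacting atoms, is `C[BH-:1](C)[O+:3]=[C:8](C)CC(F)(F)F>>C[B:1](C)[O:3][C@H:8](C)CC(F)(F)F`. The step drawn here, read from left to right, is a hydride shift from boron to carbon in the Lewis adduct of a borane and a carbonyl compound.

Now check the drawing atom by atom. Count the neighbours of B1: four on the left, three on the right. Count those of C8: three on the left, four on the right. H1 stands on B1 on the left and on C8 on the right, so H1-C8 forms and B1-H1 breaks. C8-O3 drops to a single bond. On the right, neither B1 nor O3 carries a formal charge, and C8 is drawn with a defined configuration. The methyl groups, the methylene group and the trifluoromethyl group keep their bonds as drawn on both sides.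

A drawing carries no energies, so the calculation has to be asked, and its terms need pinning down. Here, energies are given in electronic energy at B3LYP-D3(BJ)/def2-SVP in the gas phase, unless something else is named, and a barrier is counted from the minimum at the reactant end of the path. Further, by bond order is meant the Wiberg bond order in the IAO basis, by charge the IAO charge.

Take B1-H1 and H1-C8, the two bonds drawn as changing. How long are they on the way up? 15% into the stretch of the path in which the bonds change, the electronic energy at B3LYP-D3(BJ)/def2-SVP in the gas phase stands at 13.0 kcal/mol above the minimum at the reactant end of the path; H1-C8 is 1.92 Å long (bond order 0.10), B1-H1 is 1.26 Å long (0.79). Where does the transition state lie? The transition state comes at 15% of the stretch of the path in which the bonds change. How much of the change in bond order has happened there? The two forming and breaking bonds have made 13% of their change in bond order at the transition state, on average: by that measure (under 40% early, over 60% late) it is early; where it lies on the way, in per cent of the stretch, is another measure. And how high is that transition state? The calculation gives a 13.0 kcal/mol barrier in electronic energy above the minimum at the reactant end of the path at B3LYP-D3(BJ)/def2-SVP in the gas phase. Beside it stands an 11.5 kcal/mol barrier in electronic energy above the minimum at the reactant end of the path at ωB97M-V/def2-TZVP//B3LYP-D3(BJ)/def2-SVP in the gas phase. The path has a single stage.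

Which atom holds H1 further along the path, B1 or C8? 73% into the stretch of the path in which the bonds change, the electronic energy at B3LYP-D3(BJ)/def2-SVP in the gas phase stands at 12.9 kcal/mol below the minimum at the reactant end of the path; H1-C8 is 1.14 Å long (bond order 0.78), B1-H1 is 1.71 Å long (0.12). At 73% of that stretch the path is not yet at its end: the energy there lies 29.1 kcal/mol above the minimum at the product end of the path. The step as a whole has a reaction energy of -42.0 kcal/mol in electronic energy between the minima at the two ends of the path at B3LYP-D3(BJ)/def2-SVP in the gas phase.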